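Take the ring of five reacting atoms at the saddle point of this reaction: `CC[N:3]=[N+:9]=[N-:5].C1COC(C[C:6]#[CH:1])O1>>CC[n:3]1[n:9][n:5][cH:1][c:6]1CC1OCCO1`. Its members are N3, N9, N5, C1 and C6. The step drawn here, read from left to right, is a 1,3-dipolar cycloaddition of an azide to an alkyne.

What do you see on the left? The azide chain runs N3, N9, N5, with an ethyl group on N3, the formal positive charge on N9 and the formal negative charge on N5. The alkyne has C1 at its end, carrying the hydrogen, and C6 inside the chain, carrying a methylene group that leads to a ring with two oxygen atoms. And on the right? Two bonds form, N3-C6 and N5-C1, and they close the product ring. C6 and C1 stay bonded to each other.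

Where does the geometry come from? The saddle point and the minima on both sides were optimised at B3LYP-D3(BJ)/def2-SVP in the gas phase. Each other level you meet here is a single point on those geometries. That leaves you two questions. How high is this saddle point at each level? And how far does each number lie from the one at the geometry's own level?

Now the energies: what follows is electronic energy at B3LYP-D3(BJ)/def2-SVP in the gas phase wherever nothing else is named, with each barrier counted from the separated molecules. Start with the level that found the saddle point, and the calculation gives a barrier of 11.5 kcal/mol in electronic energy above the separated molecules at B3LYP-D3(BJ)/def2-SVP in the gas phase. Keep the basis set and take the next level: on those same geometries the calculation returns a barrier of 19.4 kcal/mol in electronic energy above the separated molecules at B3LYP/def2-SVP//B3LYP-D3(BJ)/def2-SVP in the gas phase. Now the other basis set, where you read a barrier of 16.7 kcal/mol in electronic energy above the separated molecules at B3LYP-D3(BJ)/def2-TZVP//B3LYP-D3(BJ)/def2-SVP in the gas phase. Last comes another functional on that same basis set, with a barrier of 21.2 kcal/mol in electronic energy above the separated molecules at M06-2X/def2-TZVP//B3LYP-D3(BJ)/def2-SVP in the gas phase.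

What about the two ends of the step? Again you start from the geometry's own level, which brings a reaction energy in electronic energy between the separate, relaxed molecules of the two sides at B3LYP-D3(BJ)/def2-SVP in the gas phase that comes to -79.2 kcal/mol. The next level has a reaction energy in electronic energy between the separate, relaxed molecules of the two sides at B3LYP/def2-SVP//B3LYP-D3(BJ)/def2-SVP in the gas phase that comes to -71.1 kcal/mol. The other basis set gives you a reaction energy in electronic energy between the separate, relaxed molecules of the two sides at B3LYP-D3(BJ)/def2-TZVP//B3LYP-D3(BJ)/def2-SVP in the gas phase that comes to -69.9 kcal/mol. The other functional closes the series with a reaction energy in electronic energy between the separate, relaxed molecules of the two sides at M06-2X/def2-TZVP//B3LYP-D3(BJ)/def2-SVP in the gas phase that comes to -74.7 kcal/mol.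

Now set each barrier against the one you started from, in the same order. On the same basis set, from B3LYP-D3(BJ)/def2-SVP to B3LYP/def2-SVP//B3LYP-D3(BJ)/def2-SVP the barrier, counted from the separated molecules, rises by 7.9 kcal/mol; both barriers are in electronic energy in the gas phase. For the other basis set, from B3LYP-D3(BJ)/def2-SVP to B3LYP-D3(BJ)/def2-TZVP//B3LYP-D3(BJ)/def2-SVP the barrier, counted from the separated molecules, rises by 5.2 kcal/mol; both barriers are in electronic energy in the gas phase. And for the other functional on that basis set, from B3LYP-D3(BJ)/def2-SVP to M06-2X/def2-TZVP//B3LYP-D3(BJ)/def2-SVP the barrier, counted from the separated molecules, rises by 9.7 kcal/mol; both barriers are in electronic energy in the gas phase.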